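Start with what sits on the reacting atoms. In the sulfine `C[C:5](C)=[S+:4][O-:8]`, C5 carries two methyl groups and no hydrogen. It is double-bonded to S4, and S4 in turn carries O8. As drawn, S4 has the formal plus charge and O8 the formal minus charge. The alkyne `O=[N+]([O-])c1ccc([C:6]#[CH:3])cc1` has two different ends. C3 carries one hydrogen and, beyond that, only its triple bond to C6. C6 carries a benzene ring, and on that ring a nitro group stands para to the alkyne. The product as drawn is `C[C:5]1(C)[S:4][O:8][C:6](c2ccc([N+](=O)[O-])cc2)=[CH:3]1`.

As drawn, from left to right, this step is a 1,3-dipolar cycloaddition of a sulfine (a thiocarbonyl oxide) to an alkyne.

Now read across the arrow, atom by atom. Two bonds form. C5-C3 joins the carbon with the two methyl groups to the end of the alkyne that has the hydrogen. O8-C6 joins the oxygen to the end of the alkyne that has the benzene ring. In the same step, C5-S4 drops to a single bond and C3-C6 drops to a double bond. The formal charges on S4 and O8 are gone from the drawing of the product, where both atoms are neutral. Walking round the product, the atoms run C5, S4, O8, C6, C3 and back to C5, which makes a five-membered ring with sulfur and oxygen side by side in it. C5 now has four single bonds: to its two methyl groups, to S4 and to C3. It stays the ring carbon that carries both methyl groups. C3 keeps its hydrogen and C6 keeps its benzene ring, and the double bond of the new ring lies between these two carbons. The nitro group and the benzene ring are drawn the same on both sides of the arrow, and so are the two methyl groups. At the saddle point the reacting atoms form a ring of five atoms.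

A bond's progress is the share made of its change in Wiberg bond order from end to end of the path; the energies, electronic, in the gas phase, at B3LYP-D3(BJ)/def2-SVP, count from the complex of the two partners. 20.8 kcal/mol is the barrier, -51.5 kcal/mol the reaction energy. At the saddle point C5-C3 measures 2.05 Å (bond order 0.43) and O8-C6 measures 2.49 Å (bond order 0.18). There the two forming bonds have come 30% of their way on the mean; in its class, 405 steps computed alike, the median is 30% and eight of ten lie between 28% and 31%: this step lies at that median. These steps split at their median reaction energy, -57.5 kcal/mol: the more downhill half has its saddle points at a median of 29%, the other half at 30%: within a point of each other: in this class the two halves do not part; this step is of the less downhill half. Three classes computed alike, in the order of their median reaction energies, each with that median and with the median of how far the bonds have come at its saddle points: this step's own class, 405 steps: -57.5 kcal/mol, 30%; 36 steps of the kind a transfer of two hydrogens from an amine borane to an imine: -19.1 kcal/mol, 38%; 284 steps of the kind a four-electron ring opening of a 1-azetine: -6.2 kcal/mol, 46%. In this step's class the bonds have come within 2 points of the class's median in eight of ten or more of the steps: so much to allow for on a next step of the class. A basis as small as def2-SVP describes oxidised sulfur poorly. With the geometries unchanged, a better level, ωB97M-V/def2-TZVP, gives this step a barrier of 28.6 kcal/mol and a reaction energy of -43.3 kcal/mol. At ωB97M-V/def2-TZVP the median reaction energy for this step's class would be about -50 kcal/mol in place of -57.5 kcal/mol.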